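How can one saddle point have several barriers, and which of those numbers is the barrier?

Let us take a real case and start with the drawing: `CCC[CH2:4][OH:6].Fc1cccc([CH:1]=[O:8])c1>>CCC[CH:4]=[O:6].Fc1cccc([CH2:1][OH:8])c1`. In the alcohol on the left, C4 carries H4, the oxygen O6 and a propyl chain, and O6 carries H6. In the aldehyde, C1 is joined to O8 by a double bond and to a benzene ring with a fluorine at the meta position. Now follow the hydrogens. H4-C4 breaks and H4-C1 forms. O6-H6 breaks and H6-O8 forms. C4-O6 rises to a double bond, while C1-O8 drops to a single bond.

As drawn, from left to right, this step is an uncatalysed transfer of two hydrogens from an alcohol to a carbonyl group.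

So there is one saddle point to describe, and three questions to put to it. How high is it? In which kind of energy? Counted from where?

We need a convention to begin with: unless something else is named, an energy here is an electronic energy at ωB97M-V/def2-TZVP on geometries from B3LYP-D3(BJ)/def2-SVP in the gas phase and a barrier is counted from the separated molecules. On that convention the step has a 28.6 kcal/mol barrier above the separated molecules, in electronic energy at ωB97M-V/def2-TZVP//B3LYP-D3(BJ)/def2-SVP in the gas phase. Every number that comes next belongs to the same saddle point, and we change one setting at a time. The first stop on the ladder gives a 25.5 kcal/mol barrier above the separated molecules, in electronic energy with zero-point energy at ωB97M-V/def2-TZVP//B3LYP-D3(BJ)/def2-SVP in the gas phase. The next stop gives a 24.9 kcal/mol barrier above the separated molecules, in enthalpy at ωB97M-V/def2-TZVP//B3LYP-D3(BJ)/def2-SVP in the gas phase.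

The stop after that is the quantity that enters the rate constant of a step: the difference between the saddle point and the starting state at a given temperature and pressure. Its plainest form here is a 37.7 kcal/mol barrier above the separated molecules, in free energy (harmonic, 1 atm) at ωB97M-V/def2-TZVP//B3LYP-D3(BJ)/def2-SVP in the gas phase. A different handling of the low modes gives a 39.2 kcal/mol barrier above the separated molecules, in free energy (low modes after Grimme, 1 atm) at ωB97M-V/def2-TZVP//B3LYP-D3(BJ)/def2-SVP in the gas phase. Moving the standard state gives a 35.8 kcal/mol barrier above the separated molecules, in free energy (harmonic, 1 M) at ωB97M-V/def2-TZVP//B3LYP-D3(BJ)/def2-SVP in the gas phase. With both settings changed, the step has a 37.3 kcal/mol barrier above the separated molecules, in free energy (low modes after Grimme, 1 M) at ωB97M-V/def2-TZVP//B3LYP-D3(BJ)/def2-SVP in the gas phase.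

Now for the zero of the count. The two molecules can meet and form a complex, and that minimum is a second starting point. From there the step has a 34.7 kcal/mol barrier above the complex of the two partners, in electronic energy at ωB97M-V/def2-TZVP//B3LYP-D3(BJ)/def2-SVP in the gas phase. The free-energy counterpart is a 31.7 kcal/mol barrier above the complex of the two partners, in free energy (low modes after Grimme, 1 M) at ωB97M-V/def2-TZVP//B3LYP-D3(BJ)/def2-SVP in the gas phase.

The gap between the two zeros has a figure of its own. Counted from the complex of the two partners the barrier in electronic energy at B3LYP-D3(BJ)/def2-SVP in the gas phase is 10.7 kcal/mol higher than counted from the separated molecules. Keep basis-set superposition in mind: with a double-zeta basis, partners that sit close use each other's basis functions, so the complex and the saddle point both come out a few kcal/mol too low relative to the separated molecules.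

Where does the step lead?

The path has a 2.6 kcal/mol reaction energy between the minima at the two ends of the path, in electronic energy at B3LYP-D3(BJ)/def2-SVP in the gas phase.

The path has a 0.4 kcal/mol reaction energy between the minima at the two ends of the path, in electronic energy at ωB97M-V/def2-TZVP//B3LYP-D3(BJ)/def2-SVP in the gas phase.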